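The forecaster thought first of a shift of the methyl group between neighbours. The drawn structures allow that much to be read directly. In `[n:2]1[cH:1][cH:8][n:4]([CH3:3])[cH:7]1` the methyl carbon C3 sits on the ring nitrogen N4, and in `[N:2]1=[CH:1][CH:8]=[N:4][CH:7]1[CH3:3]` it sits on the adjacent ring carbon C7, which still carries its hydrogen. C3-N4 breaks and C3-C7 forms. The five-membered ring keeps all its atoms, while its double bonds are redrawn.

The forecaster pictured a bridged arrangement in which the migrating carbon would be partly bonded to both of its partners. It reasoned that a saturated carbon should be poor at spreading charge in such an arrangement, and that the passage would be costly on that ground alone. The forecaster argued further that the ring would give up its cyclic stabilisation on the way to the product, so the climb was expected to be very high. The forecaster inferred that the saddle point should lie late on the path. The methyl carbon was expected to stand somewhat closer to the ring carbon than to the nitrogen, with the old bond clearly stretched.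

The geometry comes first. The optimised reactant has C3-N4 measuring 1.45 Å at the reactant end of the path, and the migration ends with C3-C7 measuring 1.53 Å at the product end of the path. Between these two minima, the path runs in one stage, and the saddle point carries a single imaginary frequency of 727i cm-1. At that point the calculation finds C3-C7 measuring 1.96 Å at the transition state. The forecast of 1.95 Å for C3-C7 came out 0.01 Å too short, which counts as a hit. The bond to nitrogen appears in the same structure with C3-N4 measuring 1.93 Å. On this second distance, the forecast of 2.05 Å for C3-N4 came out 0.12 Å too long, which counts as a hit.

How the motion across the saddle point is divided between the two bonds can be read from the imaginary mode: of the stretching of the two forming and breaking bonds in the imaginary mode, C3-N4 makes up 61%, and of the stretching of the two forming and breaking bonds in the imaginary mode, C3-C7 makes up 39%.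

The next question is how far the bonding has changed. As a convention, the bond orders are of Wiberg's kind, in the IAO basis and the charges are IAO charges, at B3LYP-D3(BJ)/def2-SVP. The methyl carbon is held by a C3-C7 bond order of 0.44 at the transition state and a C3-N4 bond order of 0.45. Around the ring, the computed values are an N4-C8 bond order of 1.38, an N2-C7 bond order of 1.40 and a C1-N2 bond order of 1.42, and the carbon-carbon link has a C8-C1 bond order of 1.43. Expressed as progress, C3-C7 has covered 44% of the way to its product bond order, while C3-N4 has covered 56% of the way to its product bond order. For the pair, the two forming and breaking bonds have made 50% of their change in bond order on average, and the analysis assigns a synchronicity of 0.89 at the transition state. As to where the saddle point lies on the path, the blind forecast that the transition state would be late does not hold: the saddle point is central.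

The charges describe the same structure from another side. Nitrogen N4 carries a charge of -0.07 e on N4 at the reactant end of the path and a charge of -0.24 e on N4 at the transition state. For the migrating carbon the corresponding values are a charge of -0.28 e on C3 at the reactant end of the path and a charge of -0.27 e on C3 at the transition state.

What remains is the energy. Throughout, energies are given in electronic energy at ωB97M-V/def2-TZVP//B3LYP-D3(BJ)/def2-SVP in the gas phase, unless something else is named, and a barrier is counted from the minimum at the reactant end of the path. The two minima are separated by a 10.8 kcal/mol reaction energy in electronic energy between the minima at the two ends of the path at ωB97M-V/def2-TZVP//B3LYP-D3(BJ)/def2-SVP in the gas phase. Two other functionals were applied to the same geometries, giving a 63.8 kcal/mol barrier in electronic energy above the minimum at the reactant end of the path at B3LYP-D3(BJ)/def2-SVP in the gas phase in one case. The other yields a 61.0 kcal/mol barrier in electronic energy above the minimum at the reactant end of the path at M06-2X/def2-TZVP//B3LYP-D3(BJ)/def2-SVP in the gas phase. The reference treatment arrives at a 60.2 kcal/mol barrier in electronic energy above the minimum at the reactant end of the path at ωB97M-V/def2-TZVP//B3LYP-D3(BJ)/def2-SVP in the gas phase. The blind forecast of 76.0 kcal/mol for the barrier in electronic energy above the minimum at the reactant end of the path at ωB97M-V/def2-TZVP//B3LYP-D3(BJ)/def2-SVP in the gas phase came out 15.8 kcal/mol too high.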